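Six atoms make up the ring at the saddle point of `N[C:4]1([NH2:7])C[CH2:5]1.[O:1]=[CH2:2]>>[H]/[N:7]=[C:4](/N)C[CH2:5][O:1][CH3:2]`: O1, C2, H7, N7, C4 and C5.

Read the drawn structures around that ring. In `N[C:4]1([NH2:7])C[CH2:5]1` the carbon C4 carries both nitrogens and belongs to a three-membered carbon ring. That ring opens as C5-C4 breaks. N7 gives up its hydrogen: N7-H7 breaks and C2-H7 forms, so C2 of `[CH2:2]=[O:1]` ends as a methyl group. The oxygen binds the freed methylene end, C5, as C5-O1 forms. C4-N7 rises to a double bond, and C2-O1 drops to a single bond. Two bonds form and two break, all in this one step.

The saddle point and the minima on both sides were optimised at B3LYP-D3(BJ)/def2-SVP in the gas phase. Every other level here is a single point on those geometries. Two questions are open: how high is the barrier, and how far does its number differ from level to level?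

Energies are given in electronic energy at B3LYP-D3(BJ)/def2-SVP in the gas phase, unless something else is named, and a barrier is counted from the separated molecules. On these terms the calculation finds a barrier in electronic energy above the separated molecules at B3LYP-D3(BJ)/def2-SVP in the gas phase that comes to 46.5 kcal/mol.

Now the dispersion term comes off: what does B3LYP/def2-SVP give on the same geometries? Single points on those geometries yield a barrier in electronic energy above the separated molecules at B3LYP/def2-SVP//B3LYP-D3(BJ)/def2-SVP in the gas phase that comes to 51.6 kcal/mol. As for the term itself, at B3LYP-D3(BJ)/def2-SVP, in electronic energy, the D3(BJ) dispersion term lowers the barrier, counted from the separated molecules, by 5.1 kcal/mol.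

The next level differs in functional and in basis set alike: what does M06-2X/def2-TZVP give on those geometries? Single points on the same geometries come to a barrier in electronic energy above the separated molecules at M06-2X/def2-TZVP//B3LYP-D3(BJ)/def2-SVP in the gas phase that comes to 63.0 kcal/mol. Set beside the geometry's own level, going from B3LYP-D3(BJ)/def2-SVP to M06-2X/def2-TZVP//B3LYP-D3(BJ)/def2-SVP, in electronic energy in the gas phase, raises the barrier, counted from the separated molecules, by 16.5 kcal/mol.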